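In the step `CCCC[N+:3]([B-:1](F)(F)[CH2:2][CH:9]=[CH2:7])=[CH2:6]>>CCCC[N:3]([B:1](F)F)[CH2:6][CH2:7][CH:9]=[CH2:2]`, B1 carries two fluorine atoms, the nitrogen N3 and an allyl group bound through C2. N3 also carries a butyl chain and is doubly bonded to the methylene end C6. The formal charges stand on these two atoms, negative on boron and positive on nitrogen. The terminal carbon of the allyl group, C7, is a methylene end as well.

The step drawn here, read from left to right, is a transfer of the allyl group from boron to the imine carbon within the adduct of an allylborane with an imine, over a ring of six, giving an aminoborane.

Which bonds have to change? C7-C6 forms and C2-B1 breaks. In the same step, C7-C9 drops to a single bond, C9-C2 rises to a double bond and N3-C6 drops to a single bond. The product has a neutral boron bound to N3 and two fluorine atoms, and the allyl group now hangs on C6 through C7.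

How long are the two reacting bonds at the saddle point? The atoms B1, C2, C9, C7, C6 and N3 form a ring of six there, in the shape of a boat. The optimised structure has lengths of 2.13 Å for C7-C6 and 1.92 Å for C2-B1 at the transition state. The ends of the path supply the yardstick, with a C2-B1 distance of 1.63 Å at the reactant end of the path and a C7-C6 distance of 1.54 Å at the product end of the path.

How far has each bond come, and does one change ahead of the other? Here bond orders are Wiberg bond orders in the IAO basis and charges are IAO charges, at B3LYP-D3(BJ)/def2-SVP. The transition state has C7-C6 with a bond order of 0.43 at the transition state and C2-B1 with a bond order of 0.51. In the calculation, C7-C6 has made 43% of its change in bond order, and C2-B1 has made 40% of its change in bond order. C7-C6 and C2-B1 are about equally far along at the transition state.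

And the link between boron and nitrogen, drawn single on both sides? The saddle point has B1-N3 with a bond order of 0.90 at the transition state.

Where does the saddle point lie between the two ends, and does an intermediate interrupt the path? The transition state is central, and the path runs in one stage.

How high is the climb? Here here the level is B3LYP-D3(BJ)/def2-TZVP//B3LYP-D3(BJ)/def2-SVP in the gas phase, energies are told in free energy (harmonic, 1 atm) and a barrier is measured from the minimum at the reactant end of the path, save where something else is named. Across the methods tried, the barrier in free energy (harmonic, 1 atm) above the minimum at the reactant end of the path in the gas phase, always with the saddle point and the minima on both sides as optimised at B3LYP-D3(BJ)/def2-SVP, comes to 12.6 kcal/mol at B3LYP-D3(BJ)/def2-SVP, 14.1 kcal/mol at B3LYP/6-31G(d), 11.4 kcal/mol at PBE0-D3(BJ)/def2-SVP, 16.8 kcal/mol at ωB97M-V/def2-TZVP and 13.9 kcal/mol at B3LYP-D3(BJ)/def2-TZVP.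

What does a surrounding medium do to that barrier? The barrier, counted from the reactant at its lowest located minimum, rises by 2.7 kcal/mol on the way from the gas phase into the SMD (solvation model based on density) continuum model of acetonitrile, at B3LYP-D3(BJ)/def2-SVP, in electronic energy.

Where does the step end? The aminoborane is reached with a reaction energy that comes to -21.8 kcal/mol in free energy (harmonic, 1 atm) between the minima at the two ends of the path at B3LYP-D3(BJ)/def2-TZVP//B3LYP-D3(BJ)/def2-SVP in the gas phase.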